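`[H]/[N:5]=[C:9]([C:4](C)=O)/[C:7](C)=[CH:2]\[NH2:6]`

Two bonds carry this rearrangement: C4-C2 forms and C9-C4 breaks. In the starting imine `[H]/[N:5]=[C:9]([C:4](C)=O)/[C:7](C)=[CH:2]\[NH2:6]` the acetyl carbon C4 is attached to C9, the carbon that also bears the imine nitrogen N5. C9 is joined to the methyl-bearing C7, and C7 is doubly bonded to C2, which holds the amino nitrogen N6. In the product `C[C:4](=O)[CH:2]([C:7](C)=[C:9]=[NH:5])[NH2:6]` the acetyl group stands on C2 beside the amino group. As drawn, C7-C2 drops to a single bond and C9-C7 rises to a double bond, so that C7, C9 and N5 make up a cumulated chain. The acetyl group thus passes from one end of the three-carbon unit C9, C7, C2 to the other. At the saddle point four of the six labelled atoms form a ring, and a bond that changes only in its computed order lies outside that ring.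

The questions for the case are plain. How high is the barrier for such an acetyl shift, and what does each available level give for it when the structures are kept as optimised? One convention comes ahead of any energy: barriers are counted from the minimum at the reactant end of the path; unless something else is named they are given in electronic energy, in the gas phase, at B3LYP-D3(BJ)/def2-SVP. Every other level enters as a single-point energy on those same optimised structures.

For the acetyl shift itself, keeping the structures of the saddle point and of the minima on both sides as B3LYP-D3(BJ)/def2-SVP gave them, the barrier in electronic energy above the minimum at the reactant end of the path in the gas phase is 80.0 kcal/mol at B3LYP-D3(BJ)/def2-SVP, 81.2 kcal/mol at B3LYP/def2-SVP and 81.0 kcal/mol at ωB97M-V/def2-TZVP. Two of these levels differ in name only by the dispersion correction, and its contribution can be stated separately: at B3LYP-D3(BJ)/def2-SVP, in electronic energy, the D3(BJ) dispersion term lowers the barrier, counted from the minimum at the reactant end of the path, by 1.2 kcal/mol.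

How does the product end of the path stand relative to the reactant end? The geometry's own level yields a reaction energy in electronic energy between the minima at the two ends of the path at B3LYP-D3(BJ)/def2-SVP in the gas phase that comes to 20.3 kcal/mol. Leaving the dispersion term out, one obtains a reaction energy in electronic energy between the minima at the two ends of the path at B3LYP/def2-SVP//B3LYP-D3(BJ)/def2-SVP in the gas phase that comes to 20.3 kcal/mol. The remaining level returns a reaction energy in electronic energy between the minima at the two ends of the path at ωB97M-V/def2-TZVP//B3LYP-D3(BJ)/def2-SVP in the gas phase that comes to 15.3 kcal/mol.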